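I look at the structures as the forecaster did, with nothing else in hand: `O(c1c(c(O)c2C[C@@H](Oc2c1)C(C)=C)/[C:3](C)=[NH+:1]/c1ccc(cc1)OC)C.c1[nH:2][c:7]([cH:8]c1)C.c1cc(OP(Oc2ccccc2)([O-])=O)ccc1>>Oc1c([C@@:3](C)([NH:1]c2ccc(cc2)OC)[C@H:8]2C=C[NH+:2]=[C:7]2C)c(OC)cc2O[C@H](Cc21)C(=C)C.O=P(Oc1ccccc1)(Oc1ccccc1)[O-]`.

The change drawn is an addition of an indole or pyrrole to an iminium ion, with a phosphate beside both.

The forecaster thought that the electron-rich pyrrole would attack the electrophilic carbon C3 through C8. It reasoned that N2 would share the developing charge. It also reasoned that the methyl group on C7 would stabilize that charge. The forecaster judged the electrophile to be tempered. The electron-rich aryl ring on C3 should calm it, and the aryl group on N1 should add further stabilization. The forecaster reasoned that the step would give up the conjugation of the pyrrole ring and of the iminium. It expected a fairly late transition state. It also reasoned that the tight ion pair in the gas phase would lie deep. The forecaster assumed that charge would only move within the ion pair, and it thought that this should keep the barrier down. On those grounds the forecaster committed to one figure for the barrier. For the length of the forming bond, lateness should shorten C3-C8. The fully substituted centre at C3 should lengthen it. The forecaster weighed the two and committed to one figure for that length as well.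

Now I fix what the drawing itself says. In the reactant C3 carries a double bond to N1, and N1 bears the positive charge. In the pyrrole C7 carries the methyl group, and C8 is bonded to C7. Between the drawings C3-C8 forms. C3-N1 turns into a single bond. C8-C7 falls to a single bond as well, and C7-N2 rises to a double bond. In the product N2 bears the positive charge. The diphenyl phosphate is drawn unchanged on both sides.

Now the calculation. The scale is gas-phase free energy (298 K and 1 atm, Grimme's treatment of low modes), from the starting minimum; in that minimum the molecules form a single complex.

Structures and energies are those of the neural network potential OrbMol v2.

I go straight to the height of this step. The computation returns a barrier of 28.8 kcal/mol. The blind forecast of 19.0 kcal/mol for the barrier proved 9.8 kcal/mol too low. Only one starting arrangement and conformer of the partners was followed.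

I note the balance of the step too, which comes out as a 27.9 kcal/mol reaction energy between the two end minima, the products lying together as an ion pair.

Next I look at the bonds. The Wiberg bond orders come from GFN2-xTB.

I commit to the new bond and read a C3-C8 bond order of 0.61 in the transition structure. Around it I find a C3-N1 bond order of 1.17, a C8-C7 bond order of 1.14 and a C7-N2 bond order of 1.49.

Last come the distances. The optimised structures give C3-C8 measuring 1.62 Å at the product end. Beside that stands C3-C8 at 1.81 Å at the transition state. The forecast of 2.08 Å for C3-C8 lay 0.27 Å too long. The potential imitates ωB97M-V in def2-TZVPD. A fit to DFT on like steps raised the energy of the saddle point by four tenths of a kcal/mol. Not drawn is a hydrogen bond at all three points, from a hydrogen on nitrogen of the 2-methylpyrrole to a phosphoryl oxygen of the diphenyl phosphate. The drawing leaves out a hydrogen bond from a hydrogen on nitrogen of the substrate to a phosphoryl oxygen of the diphenyl phosphate, present at the start and at the saddle point.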